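`[Ni:6](<-[C:1]1N(c2c(cc(cc2C)C)C)CCN1c1c(cc(C)cc1C)C)([Br:4])[CH2:3][CH2:5]c1c(/C=C/C(Nc2ccc3c(c2)COC3=O)=O)cccc1`

The atoms bonded to Ni6 are C1, Br4 and C3, and the aryl ring with its amide arm hangs on C5, the neighbour of C3. `[Ni:6](<-[C:1]1N(c2c(cc(cc2C)C)C)CCN1c1c(cc(C)cc1C)C)([Br:4])[CH2:3][CH2:5]c1c(/C=C/C(Nc2ccc3c(c2)COC3=O)=O)cccc1>>[NiH:6]<-1(<-[CH2:3]=[CH:5]1c1c(cccc1)/C=C/C(=O)Nc1ccc2c(COC2=O)c1)([Br:4])<-[C:1]1N(CCN1c1c(C)cc(C)cc1C)c1c(C)cc(cc1C)C`. What happens here is a beta-hydride elimination at nickel. At the start Ni6 holds a dimesityl imidazolidinylidene carbene and bromide. Energies and structures rest on OrbMol v2, a neural network potential. As drawn, Ni6-H5 forms, and C5-H5 breaks; C5 joins Ni6 as part of the bound alkene. At the start H5 and C5 are held by Ni6 in an agostic contact that is not drawn. On Ni6, C3 lies opposite C1 at the start and the former H5 opposite Br4 at the end; rearranged forms were left out.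

The forecaster was given the drawing, the kind of step, the method and a note on the starting form, and no number. The forecaster read the side-on C5-H5 bond as filling the fourth site of a neutral, low-coordinate divalent metal, with no rotation or ligand loss needed, and took the short slide of H5 onto Ni6 to promise a small barrier. It judged C3 opposite the strongly donating carbene an uncomfortable arrangement, with the donors competing for one metal orbital, which weakened Ni6-C3 and helped the metal take up the hydride. The mesityl wings, it reasoned, shielded the metal without blocking an intramolecular shift. The aryl ring on C5 was thought to weaken C5-H5 and let the forming alkene conjugate, though the ortho alkenyl arm twisted the ring and limited that gain, while the remote amide arm acted only through weak polarisation. For the product, a square-planar hydride with a side-on styrene-like alkene, the forecaster judged that the new bond from metal to hydrogen and the alkene's hold on the metal nearly repaid the lost bond between carbon and hydrogen and the lost agostic contact, leaving the energy slightly uphill. The forecaster reasoned from nickel's short bonds and the late character of the shift that Ni6-H5 was almost formed at the saddle point, only slightly longer than a finished hydride bond.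

Attention turns first to the atoms around the metal. In the starting form Ni6-C5 comes to 2.12 Å. C5-H5 is 1.21 Å in the starting form. At the top of the barrier Ni6-H5 comes to 1.45 Å; it is 1.64 Å in the starting form and 1.44 Å in the final form. The guess for Ni6-H5 in the transition state, 1.47 Å, ended up 0.02 Å too long. No length is given for C5-H5 at the transition state, where the method is less certain. Ni6-C3 moves from 1.88 Å in the starting form to 1.99 Å at the top of the barrier. C3-C5 is 1.48 Å in the starting form, 1.40 Å at the top of the barrier and 1.36 Å in the final form. At the top of the barrier Ni6-C1 comes to 1.91 Å; it is 1.96 Å in the starting form and 1.86 Å in the final form. Ni6-Br4 runs from 2.30 Å through 2.36 Å at the top of the barrier to 2.39 Å. The angle C3-Ni6-Br4 is 95° in the starting form, 93° at the top of the barrier and 90° in the final form.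

OrbMol v2 imitates ωB97M-V/def2-TZVPD, and a small network trained at that level on similar steps corrected the electronic energies. The complex was taken as a singlet throughout. Counting starts at the first minimum, in gas-phase electronic energy. The calculation shows a barrier of 2.7 kcal/mol. The path was followed from a single starting conformer. The guess of 6.5 kcal/mol for the barrier turned out 3.8 kcal/mol too high. The end lies 1.3 kcal/mol below the start. The guess for the end minus the start, 2.5 kcal/mol, lay 3.8 kcal/mol too high. In one direction, forward or back, the barrier is near the method's error. Electronic energies contain no zero-point energy, while a hydrogen moves in this step. Just this step of the cycle was computed.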